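Let us start with what is drawn. The azide `C[Si](C)(C)[N:9]=[N+:2]=[N-:6]` carries a trimethylsilyl group on N9, then comes the central N2, then the terminal N6. The alkene `[CH2:5]=[C:1](C)OC` has a methoxy group and a methyl group on C1, while C5 is a plain methylene end. In the product `CO[C@@:1]1(C)[CH2:5][N:9]([Si](C)(C)C)[N:2]=[N:6]1` these five atoms make up a ring. N9-C5 forms and N6-C1 forms, and C5-C1 and N9-N2 each drop to a single bond.

What would one say with only the drawings in hand? The forecaster reasoned that the methoxy oxygen pushes electron density toward the methylene end of the alkene. It mistook the silyl-bearing nitrogen for the electrophilic end, which in an azide is the terminal nitrogen, and reasoned from this that the pairing of the ends should be a good one. The forecaster thought that azides add sluggishly to plain alkenes, but that the methoxy group should narrow the frontier gap, so it expected a climb somewhat below that of an unactivated alkene. For the reaction energy, the forecaster argued that two pi bonds are traded for two sigma bonds, and it expected a clear release of energy, trimmed by the ring and by the lost conjugation.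

Now we need an energy, and we must say what we mean by it: unless something else is named, an energy here is an electronic energy at ωB97M-V/def2-TZVP on geometries from B3LYP-D3(BJ)/def2-SVP in the gas phase, and a barrier is counted from the separated molecules. For our saddle point the calculation gives a 29.6 kcal/mol barrier in electronic energy above the separated molecules at ωB97M-V/def2-TZVP//B3LYP-D3(BJ)/def2-SVP in the gas phase. On the height of the climb, the blind forecast of 20.0 kcal/mol for the barrier in electronic energy above the separated molecules at ωB97M-V/def2-TZVP//B3LYP-D3(BJ)/def2-SVP in the gas phase was 9.6 kcal/mol too low. Across the whole step we find a reaction energy of -21.5 kcal/mol in electronic energy between the separate, relaxed molecules of the two sides at ωB97M-V/def2-TZVP//B3LYP-D3(BJ)/def2-SVP in the gas phase. The blind forecast of -30.0 kcal/mol for the reaction energy in electronic energy between the separate, relaxed molecules of the two sides at ωB97M-V/def2-TZVP//B3LYP-D3(BJ)/def2-SVP in the gas phase was 8.5 kcal/mol too low.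

The next question is where we set the zero. The two partners can meet in a complex on their way in, and from there the same saddle point shows a 35.0 kcal/mol barrier in electronic energy above the complex of the two partners at ωB97M-V/def2-TZVP//B3LYP-D3(BJ)/def2-SVP in the gas phase. At the level of the geometries themselves, counted from the complex of the two partners the barrier in electronic energy at B3LYP-D3(BJ)/def2-SVP in the gas phase is 7.8 kcal/mol higher than counted from the separated molecules. One caution: in a basis of this size each partner borrows the other's basis functions once the two are close, which lowers the complex and the transition state by a few kcal/mol against the separated molecules (basis-set superposition).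

Then we keep the geometries and change the level. Side by side, on the geometries optimised at B3LYP-D3(BJ)/def2-SVP, the saddle point's and those of the minima on both sides, the barrier in electronic energy above the separated molecules in the gas phase comes to 23.5 kcal/mol at B3LYP-D3(BJ)/def2-SVP, 23.8 kcal/mol at PBE0-D3(BJ)/def2-SVP, 27.1 kcal/mol at PBE0-D3(BJ)/def2-TZVP, 28.0 kcal/mol at ωB97X-D/def2-SVP and 29.6 kcal/mol at ωB97M-V/def2-TZVP. Taking the shifts one at a time, in electronic energy in the gas phase, the change from B3LYP-D3(BJ)/def2-SVP to PBE0-D3(BJ)/def2-SVP//B3LYP-D3(BJ)/def2-SVP moves the barrier, counted from the separated molecules, by 0.3 kcal/mol, which counts as about the same. With the triple-zeta basis, in electronic energy in the gas phase, the change from B3LYP-D3(BJ)/def2-SVP to PBE0-D3(BJ)/def2-TZVP//B3LYP-D3(BJ)/def2-SVP raises the barrier, counted from the separated molecules, by 3.6 kcal/mol. For the range-separated functional, in electronic energy in the gas phase, the change from B3LYP-D3(BJ)/def2-SVP to ωB97X-D/def2-SVP//B3LYP-D3(BJ)/def2-SVP raises the barrier, counted from the separated molecules, by 4.5 kcal/mol.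

What remains on our board is the medium. Going from the gas phase to a conductor-like polarizable continuum model of toluene at B3LYP-D3(BJ)/def2-SVP, in electronic energy, moves the barrier, counted from the separated molecules, by 0.4 kcal/mol, which counts as about the same. Finally, going from the gas phase to a conductor-like polarizable continuum model of acetonitrile at B3LYP-D3(BJ)/def2-SVP, in electronic energy, moves the barrier, counted from the separated molecules, by 0.4 kcal/mol, which counts as about the same.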